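Start with what the drawing tells you, so here is the step: `C[C:9](=[O:3])/[CH:7]=[CH:5]\[O:4][SiH:2](C)C>>C/[C:9]([O:3][SiH:2](C)C)=[CH:7]/[CH:5]=[O:4]`. On the left, Si2 carries two methyl groups and a hydrogen, and it is bonded to O4. O4 sits on C5, C5 is double-bonded to C7, and C7 is joined to C9. C9 carries a methyl group and the doubly bonded O3. On the right, Si2 sits on O3 with the same three groups, and O4 is doubly bonded to C5.

Which bonds must change? O3-Si2 forms and O4-Si2 breaks. C9-C7 rises to a double bond and C5-O4 rises to a double bond. O3-C9 drops to a single bond and C7-C5 drops to a single bond.

As drawn, from left to right, this step is a 1,5-shift of a silyl group between the two oxygens of a silyl enol ether of a 1,3-dicarbonyl compound.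

What would you expect from the structures alone? The forecaster assumed that silicon would readily accept a fifth ligand. The forecaster pictured O3 reaching Si2 while O4 was still bound. The forecaster expected neither bond to change first, and it expected the forming and the breaking bond to progress in step with each other. The forecaster concluded that the path would run in a single stage with no intermediate. The forecaster judged the exchange of one oxygen for the other at silicon to be nearly thermoneutral and symmetric, and it reasoned that the transition state should lie near the midpoint of the path. The forecaster reasoned that the new oxygen-silicon bond would form while the old one was breaking, and it guessed a figure for the barrier on that ground.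

Now follow the path from the reactant end, and keep in mind that energies are given in electronic energy at B3LYP-D3(BJ)/def2-SVP in the gas phase, unless something else is named, and a barrier is counted from the minimum at the reactant end of the path. Keep in mind too that the bond orders are of Wiberg's kind, in the IAO basis.

Where does the transition state lie? The transition state lies at 49% of the stretch of the path in which the bonds change. The blind forecast that the transition state would be central holds: judged by how far the bond changes have come, the transition state is central.

Look at O3-Si2 and O4-Si2 at that point: 49% into the stretch of the path in which the bonds change, the electronic energy at B3LYP-D3(BJ)/def2-SVP in the gas phase stands at 7.8 kcal/mol above the minimum at the reactant end of the path; O3-Si2 is 1.94 Å long (bond order 0.45), O4-Si2 is 1.93 Å long (0.45).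

How high is the transition state? The climb to it comes out as a 7.8 kcal/mol barrier in electronic energy above the minimum at the reactant end of the path at B3LYP-D3(BJ)/def2-SVP in the gas phase. Beside it stands a 7.9 kcal/mol barrier in electronic energy above the minimum at the reactant end of the path at ωB97M-V/def2-TZVP//B3LYP-D3(BJ)/def2-SVP in the gas phase. As for the height, the blind forecast of 20.0 kcal/mol for the barrier in electronic energy above the minimum at the reactant end of the path at B3LYP-D3(BJ)/def2-SVP in the gas phase came out 12.2 kcal/mol too high.

Do the two oxygen-silicon bonds change together or one after the other? The blind forecast that the two bonds would change together along the path is left without a verdict here.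

How many stages does the path have? The forecast that the path would run in one stage holds: the path runs in one stage.

Now keep your eye on O3-Si2 and O4-Si2 once more: 100% into the stretch of the path in which the bonds change, the electronic energy at B3LYP-D3(BJ)/def2-SVP in the gas phase stands at 1.1 kcal/mol above the minimum at the reactant end of the path; O3-Si2 is 1.74 Å long (bond order 0.68), O4-Si2 is 2.56 Å long (0.10). The step as drawn has a reaction energy in electronic energy between the minima at the two ends of the path at B3LYP-D3(BJ)/def2-SVP in the gas phase that comes to 0.0 kcal/mol.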